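`[CH2:6]=[N+:9]=[N-:3].COC(=O)C1=CC(=O)[CH:4]=[CH:8]C1=O`

Two bonds have to be made: C6-C4 forms and N3-C8 forms. No bond of the drawn structures is given up entirely. The three-atom partner `[CH2:6]=[N+:9]=[N-:3]` is a chain C6, N9, N3, with a methylene group at C6, a formal positive charge on the central N9 and a formal negative charge on the terminal N3. The other partner `COC(=O)C1=CC(=O)[CH:4]=[CH:8]C1=O` is a six-membered ring with two ketone groups and two ring double bonds. One of these double bonds carries a methyl ester group; the other, C4-C8, bears a hydrogen on each carbon, and it is this one that reacts. As C6 is joined to C4 and N3 to C8, C4-C8 drops to a single bond and C6-N9 drops to a single bond, while N9 and N3 are drawn with a double bond on both sides of the arrow and without formal charges in the product `COC(=O)C1=CC(=O)[C@H:4]2[CH2:6][N:9]=[N:3][C@H:8]2C1=O`. The new ring contains C4, C6, N9, N3 and C8 and shares the C4-C8 edge with the six-membered ring. At the saddle point the reacting atoms form a ring of five atoms.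

How high does this saddle point lie above the two partners? What does the answer become when the same structures are evaluated by another method, or placed in a continuum of acetonitrile or of toluene? A convention comes before any value: unless something else is named, an energy here is an electronic energy at ωB97M-V/def2-TZVP on geometries from B3LYP-D3(BJ)/def2-SVP in the gas phase, and a barrier is counted from the separated molecules. For this cycloaddition the result is a barrier of 8.9 kcal/mol in electronic energy above the separated molecules at ωB97M-V/def2-TZVP//B3LYP-D3(BJ)/def2-SVP in the gas phase.

That value is one of five obtained for a single set of geometries: keeping the structures of the saddle point and of the minima on both sides as B3LYP-D3(BJ)/def2-SVP gave them, the barrier in electronic energy above the separated molecules in the gas phase is 6.0 kcal/mol at B3LYP-D3(BJ)/def2-SVP, 4.3 kcal/mol at B3LYP-D3(BJ)/6-31G(d), 10.2 kcal/mol at M06-2X/def2-TZVP, 8.4 kcal/mol at ωB97X-D/6-311+G(d,p) and 8.9 kcal/mol at ωB97M-V/def2-TZVP. Each alternative can be referred to the method that produced the geometries. For the change of basis set alone, set against B3LYP-D3(BJ)/def2-SVP, B3LYP-D3(BJ)/6-31G(d)//B3LYP-D3(BJ)/def2-SVP lowers the barrier, counted from the separated molecules, by 1.7 kcal/mol, both in electronic energy in the gas phase. With another functional, set against B3LYP-D3(BJ)/def2-SVP, M06-2X/def2-TZVP//B3LYP-D3(BJ)/def2-SVP raises the barrier, counted from the separated molecules, by 4.2 kcal/mol, both in electronic energy in the gas phase. For the third alternative, set against B3LYP-D3(BJ)/def2-SVP, ωB97X-D/6-311+G(d,p)//B3LYP-D3(BJ)/def2-SVP raises the barrier, counted from the separated molecules, by 2.5 kcal/mol, both in electronic energy in the gas phase.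

The medium is treated next, with two continuum models for each of two solvents. For acetonitrile in the conductor-like treatment, going from the gas phase to a conductor-like polarizable continuum model of acetonitrile at B3LYP-D3(BJ)/def2-SVP, in electronic energy, lowers the barrier, counted from the separated molecules, by 2.7 kcal/mol. In the density-based treatment of acetonitrile, going from the gas phase to the SMD (solvation model based on density) continuum model of acetonitrile at B3LYP-D3(BJ)/def2-SVP, in electronic energy, lowers the barrier, counted from the separated molecules, by 3.1 kcal/mol. Turning to toluene, going from the gas phase to a conductor-like polarizable continuum model of toluene at B3LYP-D3(BJ)/def2-SVP, in electronic energy, lowers the barrier, counted from the separated molecules, by 1.4 kcal/mol. Finally, going from the gas phase to the SMD (solvation model based on density) continuum model of toluene at B3LYP-D3(BJ)/def2-SVP, in electronic energy, lowers the barrier, counted from the separated molecules, by 1.3 kcal/mol.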